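Take the reaction as drawn, and look at which groups sit on the reacting atoms: `C[C:8](=[CH2:7])[CH2:3][S@:4](C)=[N:1]C(=O)c1ccccc1Cl>>C[C:8]([CH2:7][N:1](C(=O)c1ccccc1Cl)[S:4]C)=[CH2:3]`. The step drawn here, read from left to right, is a [2,3] rearrangement of an allyl sulfilimine to an N-allyl sulfenamide.

What sits on the sulfur? In the reactant, S4 carries a methyl group, the methylene carbon C3 and N1, and it is drawn with a defined configuration. And on the nitrogen? N1 has S4 as one neighbour and the carbonyl carbon of a benzoyl group as the other; that benzoyl group has a chlorine on the ring carbon next to the one bearing the carbonyl. Now walk along the carbon chain from the sulfur. C3 is joined to C8; C8 bears a methyl group and is doubly bonded to C7, and C7 is a methylene end with two hydrogens.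

Which bonds must change? C7-N1 forms and C3-S4 breaks. C7-C8 drops to a single bond, and C8-C3 rises to a double bond. What do you find on the right of the arrow? N1 has three neighbours: C7, S4 and the carbonyl carbon. The sulfur-nitrogen link is drawn double on the left and single on the right. S4 has two neighbours, N1 and its methyl group, and no configuration is drawn there. C3 is the methylene end of the new alkene, and C7 is the methylene attached to nitrogen.

A barrier is counted from the reactant at its lowest located minimum; barriers are told in electronic energy, at B3LYP-D3(BJ)/def2-SVP; every structure stays as optimised in the gas phase; a solvent model changes the energy alone. In a conductor-like polarizable continuum model of acetonitrile this step's barrier is 14.6 kcal/mol; in the SMD (solvation model based on density) continuum model of acetonitrile it is 14.2 kcal/mol: a change of -0.4 kcal/mol. In the class as counted, 43 steps, the median shift of the barrier is -0.7 kcal/mol; eight of ten lie between -0.8 kcal/mol and -0.4 kcal/mol; this step, itself counted, lies at the upper edge of that span. As for a further step of this class, take 0.7 kcal/mol off its barrier in the conductor-like model of acetonitrile to estimate the one in the SMD model of acetonitrile; that estimate has a margin of 0.3 kcal/mol, the farthest that the span runs from its median; such a margin leaves each model's own error aside. This step's barrier by the rule is 14.6 kcal/mol less 0.7 kcal/mol, which is 13.9 kcal/mol; the barrier computed in the SMD model of acetonitrile is 14.2 kcal/mol; the two lie 0.3 kcal/mol apart, inside the margin; with nothing taken off the gap would be 0.4 kcal/mol. On the same geometries the more reliable ωB97M-V/def2-TZVP puts this step's gas-phase barrier 12.2 kcal/mol higher than B3LYP-D3(BJ)/def2-SVP does.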